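A: The forecaster saw the structures, the bonds that change, the level and the medium, and none of the calculation's numbers.

B: Which structures?

A: This reaction as drawn: `CC(C)(C)[C:8]1=[CH:6][C@H:5]2[CH:4]=[CH:7][C@@H:11]1[CH2:9][CH2:2]2>>CC(C)(C)[c:8]1[cH:6][cH:5][cH:4][cH:7][cH:11]1.[CH2:9]=[CH2:2]`.

B: What does the left side hold?

A: The molecule holds a six-membered ring. Going round it, we meet C8, C6, C5, C4, C7 and C11, with C6-C8 and C7-C4 drawn as double bonds. C5 and C11 are the bridgeheads, and a two-carbon bridge spans them: C5 carries C2, C11 carries C9, and C9-C2 joins the two. The tert-butyl group stands on C8, which is bonded to C11.

B: And what has to change?

A: C5-C2 and C11-C9 break. C9-C2 rises to a double bond, the bridge leaves as ethylene, and the six ring carbons remain as the arene with its tert-butyl group.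

B: Give the step its name.

A: As drawn, from left to right, this step is a retro-Diels-Alder loss of an alkene from a bicyclooctadiene to an arene.

B: What did the forecaster make of the transition state?

A: The forecaster reasoned that both bonds would have to be stretched beyond a normal single bond for the electron shift to get going. The forecaster concluded that the transition state would be central.

B: Would the two breaking bonds stretch alike?

A: The forecaster assumed that the tert-butyl group on C8 would press on the C11 end of the molecule. The forecaster reasoned that C11-C9 should run slightly ahead of C5-C2 and end up a little longer.

B: And the height of the barrier?

A: The forecaster reasoned that cleaving two carbon-carbon bonds at once should be costly, and that the growing arene should pay much of that back. The tert-butyl group was thought to lower the barrier only marginally.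

B: Then to the calculation. What happens to C5-C2 on the way up?

A: The optimised structures give a C5-C2 distance of 1.57 Å at the reactant end of the path and a C5-C2 distance of 2.11 Å at the transition state. The forecast of 2.18 Å for C5-C2 came out 0.07 Å too long, which counts as a hit.

B: And on the other side of the bridge?

A: Here the path has a C11-C9 distance of 1.57 Å at the reactant end of the path and a C11-C9 distance of 2.11 Å at the transition state. The forecast of 2.25 Å for C11-C9 came out 0.14 Å too long, which counts as a hit. C5-C2 at the transition state, 2.11 Å, and C11-C9, 2.11 Å, are about the same.

B: Distances are one thing. What do the bond orders say?

A: By bond order is meant the Wiberg bond order in the IAO basis, by charge the IAO charge, at B3LYP-D3(BJ)/def2-SVP. The two breaking bonds appear as C5-C2 with a bond order of 0.47 at the transition state and C11-C9 with a bond order of 0.47. The bond order of C5-C2 at the transition state, 0.47, and that of C11-C9, 0.47, are about the same.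

B: What about the ring and the bridge?

A: Around bridgehead C5 stand C5-C6 with a bond order of 1.20 at the transition state and C5-C4 with a bond order of 1.21. Around bridgehead C11 stand C8-C11 with a bond order of 1.18 and C11-C7 with a bond order of 1.22. The two bonds drawn double in the ring come out as C6-C8 with a bond order of 1.64 and C7-C4 with a bond order of 1.66, and the departing bridge has C9-C2 with a bond order of 1.43.

B: How far along is that, put as progress?

A: C5-C2 has covered 51% of the way to its product bond order, and C11-C9 has covered 50% of the way to its product bond order. On average the two breaking bonds stand at 51% of their change in bond order. The blind forecast that the transition state would be central holds: this is a central transition state.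

B: And the relation between the two bonds?

A: At the transition state, C5-C2 and C11-C9 are about equally far along, with a synchronicity of 1.00 at the transition state. The path runs in one stage, and along the path C5-C2 and C11-C9 change together.

B: Does any charge move on the bridge carbons?

A: The atoms of the bridge give the answer. The calculation has C9 with a charge of -0.23 e at the reactant end of the path and C9 with a charge of -0.27 e at the transition state. Its neighbour shows C2 with a charge of -0.23 e at the reactant end of the path and C2 with a charge of -0.28 e at the transition state.

B: That leaves the energies.

A: The level is ωB97M-V/def2-TZVP//B3LYP-D3(BJ)/def2-SVP in the gas phase and the energies are given in electronic energy, unless something else is named; a barrier is counted from the reactant at its lowest located minimum. The step as a whole comes with a reaction energy of 3.1 kcal/mol in electronic energy between the separate, relaxed molecules of the two sides at ωB97M-V/def2-TZVP//B3LYP-D3(BJ)/def2-SVP in the gas phase.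

B: And the climb to the saddle point?

A: For the climb, the computed profile has a 36.7 kcal/mol barrier in electronic energy above the reactant at its lowest located minimum at ωB97M-V/def2-TZVP//B3LYP-D3(BJ)/def2-SVP in the gas phase. The blind forecast of 38.0 kcal/mol for the barrier in electronic energy above the reactant at its lowest located minimum at ωB97M-V/def2-TZVP//B3LYP-D3(BJ)/def2-SVP in the gas phase came out 1.3 kcal/mol too high, which counts as a hit.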